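`C[C:9](CC[C:6](O)([OH:3])[CH3:2])=[O:5]`

Six atoms make up the ring in which the bonds change: H3, O3, C6, C2, C9 and O5. In the reactant `C[C:9](CC[C:6](O)([OH:3])[CH3:2])=[O:5]` the ring is open at two places. O3 carries H3 and sits on C6, and C6 carries the methyl carbon C2. C9 is the ketone carbon at the other end of the chain, and O5 is its oxygen.

The product is `C[C:9](CC[C:6](O)=[O:3])([OH:5])[CH3:2]`. Reading one structure against the other gives the list of changes. The methyl carbon leaves its old neighbour, so C6-C2 breaks, and C2-C9 forms. The hydrogen changes its oxygen: O3-H3 breaks and O5-H3 forms. Along the two remaining edges of the ring, C6-O3 rises to a double bond and C9-O5 drops to a single bond. What was a diol carbon ends as the carbon of a carboxylic acid, and what was a ketone carbon ends as the carbon of a tertiary alcohol.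

Three things are open. Where on the path does the transition state lie? Does the hydrogen let go of one oxygen as it takes hold of the other, or are these separate events? And how high is the barrier?

Two conventions are needed for what comes next: bond orders are Wiberg bond orders in the IAO basis, and energies are given in electronic energy at B3LYP-D3(BJ)/def2-SVP in the gas phase, unless something else is named, and a barrier is counted from the minimum at the reactant end of the path.

The place to look at near the reactant end is the methyl carbon between its two partners, and the hydrogen between its two oxygens. In the calculation, 24% into the stretch of the path in which the bonds change, the electronic energy at B3LYP-D3(BJ)/def2-SVP in the gas phase stands at 32.3 kcal/mol above the minimum at the reactant end of the path; C2-C9 is 2.49 Å long (bond order 0.04), O5-H3 is 1.52 Å long (0.16), C6-C2 is 1.85 Å long (0.83), O3-H3 is 0.98 Å long (0.71).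

Where is the top of the path? As computed, the transition state comes at 53% of the stretch of the path in which the bonds change. How far have the changes come there? Judged by how far the bond changes have come, the transition state is central.

Now the hydrogen. It has one oxygen on each side of it in the ring, and the question is whether the two bonds to it are exchanged in one motion. The bond orders followed from point to point settle it: along the path O3-H3 and O5-H3 change together. For the saddle point itself, O3-H3 and O5-H3 are about equally far along at the transition state.

How high is the top? The path's own energy profile has a 56.1 kcal/mol barrier in electronic energy above the minimum at the reactant end of the path at B3LYP-D3(BJ)/def2-SVP in the gas phase. A single-point energy on the same geometries yields a 62.3 kcal/mol barrier in electronic energy above the minimum at the reactant end of the path at ωB97M-V/def2-TZVP//B3LYP-D3(BJ)/def2-SVP in the gas phase.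

What remains is the product end, where the thing to look at is the methyl carbon on its new partner, its distance from the old one, and the hydrogen on O5. There, 99% into the stretch of the path in which the bonds change, the electronic energy at B3LYP-D3(BJ)/def2-SVP in the gas phase stands at 13.5 kcal/mol above the minimum at the reactant end of the path; C2-C9 is 1.78 Å long (bond order 0.90), O5-H3 is 0.98 Å long (0.76), C6-C2 is 2.56 Å long (0.02), O3-H3 is 1.62 Å long (0.12).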